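The forecaster thought the nitro group would make this alkene strongly electron-poor. The step on the page is `C1C[N+:3]([O-:6])=[CH:5]C1.C[C:9]([N+](=O)[O-])=[CH2:8]>>C[C@:9]1([N+](=O)[O-])[O:6][N:3]2CCC[C@H:5]2[CH2:8]1`. As drawn, from left to right, this step is a 1,3-dipolar cycloaddition of a nitrone to an alkene. Partner A is `[O-:6][N+:3]1=[CH:5]CCC1`, which bears N3, C5 and O6, and partner B is `[CH2:8]=[C:9](C)[N+](=O)[O-]`, which bears C8 and C9.

Reading the drawing, C5 carries one hydrogen and is double-bonded to N3, which also bears O6. C9 carries the methyl group and the nitro group, and C8 is the methylene end of the alkene. Two bonds form, C5-C8 and O6-C9, and they close a new ring of five atoms: O6, N3, C5, C8 and C9. C5-N3 and C8-C9 each drop to a single bond in the product.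

The forecaster reasoned that partner A would act as the electron donor. It mistook C5 for partner A's nucleophilic end, which in a nitrone is the oxygen, and so reasoned that C5 should reach for the unsubstituted C8. Attack at C8 was expected to build negative charge on C9, where the nitro group could stabilise it. The forecaster expected C5-C8 to be the leading bond and O6-C9 the lagging one. The methyl and nitro groups on C9 should keep O6 from an early close approach, and O6-C9 should therefore be much longer than C5-C8. The forecaster judged the barrier from its picture of a nitrone adding to an activated alkene. The forecaster concluded that the transition state should be early because the ring closure should be strongly exothermic and the second bond should have barely begun.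

Now the calculation. What follows is electronic energy at M06-2X/def2-TZVP on geometries from B3LYP-D3(BJ)/def2-SVP in the gas phase, with each barrier counted from the separated molecules, wherever nothing else is named. Taking the two ends of the step, the computed energies give a reaction energy of -35.5 kcal/mol at M06-2X/def2-TZVP//B3LYP-D3(BJ)/def2-SVP in the gas phase, in electronic energy, between the separate, relaxed molecules of the two sides. Between those ends stands the saddle point, and the two partners face a 7.5 kcal/mol barrier at M06-2X/def2-TZVP//B3LYP-D3(BJ)/def2-SVP in the gas phase, in electronic energy, above the separated molecules. The blind forecast of 12.5 kcal/mol for the barrier in electronic energy above the separated molecules at M06-2X/def2-TZVP//B3LYP-D3(BJ)/def2-SVP in the gas phase lies 5.0 kcal/mol over the calculated value.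

The two new bonds come next, one at a time. The optimised structure has C5-C8 measuring 2.03 Å at the transition state. The forecast of 2.15 Å for C5-C8 is 0.12 Å longer than the calculated value and counts as a hit. As a yardstick for that bond, the closed ring has C5-C8 measuring 1.54 Å at the product end of the path.

Over at the oxygen end, the same structure has O6-C9 measuring 2.18 Å at the transition state. The forecast of 2.55 Å for O6-C9 is 0.37 Å longer than the calculated value. The closed ring then has O6-C9 measuring 1.41 Å at the product end of the path.

A look at the orbitals of the separate molecules comes in here. Partner A has the HOMO of partner A at -5.8 eV at B3LYP-D3(BJ)/def2-SVP and the LUMO of partner A at -0.4 eV at B3LYP-D3(BJ)/def2-SVP. Partner B has the HOMO of partner B at -8.1 eV at B3LYP-D3(BJ)/def2-SVP and the LUMO of partner B at -2.5 eV at B3LYP-D3(BJ)/def2-SVP. Those four levels pair up in two ways, and the gap from the HOMO of partner B to the LUMO of partner A at B3LYP-D3(BJ)/def2-SVP, 7.6 eV, is larger than the gap from the HOMO of partner A to the LUMO of partner B at B3LYP-D3(BJ)/def2-SVP, 3.3 eV.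

How far have the bonds come at the saddle point? By bond order is meant the Wiberg bond order in the IAO basis, by charge the IAO charge, at B3LYP-D3(BJ)/def2-SVP. For the forming bonds, the structure shows a C5-C8 bond order of 0.49 at the transition state and an O6-C9 bond order of 0.28. Of the old bonds, it shows a C5-N3 bond order of 1.28, a C8-C9 bond order of 1.42 and an O6-N3 bond order of 1.29. Put as progress, C5-C8 stands at 49% of its change in bond order, and O6-C9 stands at 28% of its change in bond order. On average the two forming bonds stand at 39% of their change in bond order. The balance between the forming bonds comes to a synchronicity of 0.73 at the transition state. As for the sequence, along the path C5-C8 changes before O6-C9. The path has a single stage. Charge has moved as well: partner A has given up 0.12 e of charge at the transition state, and partner B has taken up 0.12 e of charge at the transition state.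

Last comes the place of the saddle point on the path: the blind forecast that the transition state would be early holds: this is an early transition state.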